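Let us start with what is drawn on the board. One partner is `[CH:6]#[N+:8][NH-:1]`, three heavy atoms in a row: C6 carries one hydrogen, N8 in the middle carries the formal positive charge, and N1 carries one hydrogen and the formal negative charge. The other partner is `COC(=O)O[CH:7]=[CH2:5]`. Its C7 bears the oxygen of a methyl carbonate group, and C5 is a plain methylene end. In the product `COC(=O)O[C@@H:7]1[CH:6]=[N:8][NH:1][CH2:5]1` a ring of five atoms is drawn. C6-C7 forms and N1-C5 forms, so the oxygen-bearing carbon ends up next to C6. C7-C5 drops to a single bond, and C6-N8 drops from a triple to a double bond.

Before we look at any energy, here is what a forecaster made of these structures alone. The forecaster reasoned that this three-atom partner is very reactive toward ordinary alkenes, so that barriers of its additions should be low. The forecaster argued that the oxygen on C7 pushes electron density toward C5. It reasoned that C6 would pair better with C5, so the pairing drawn here should cost somewhat more than a simple alkene would. For the reaction energy, the forecaster thought that pi bonds are traded for two sigma bonds in an untroubled ring. It reasoned that the three-atom partner starts high in energy, so the step should release a great deal.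

Now we need a convention: unless something else is named, an energy here is an electronic energy at ωB97M-V/def2-TZVP on geometries from B3LYP-D3(BJ)/def2-SVP in the gas phase, and a barrier is counted from the separated molecules. For this saddle point the calculation gives a barrier in electronic energy above the separated molecules at ωB97M-V/def2-TZVP//B3LYP-D3(BJ)/def2-SVP in the gas phase that comes to 10.0 kcal/mol. The blind forecast of 12.0 kcal/mol for the barrier in electronic energy above the separated molecules at ωB97M-V/def2-TZVP//B3LYP-D3(BJ)/def2-SVP in the gas phase lies 2.0 kcal/mol over the calculated value and counts as a hit. Turning to the two sides of the arrow, the blind forecast of -60.0 kcal/mol for the reaction energy in electronic energy between the separate, relaxed molecules of the two sides at ωB97M-V/def2-TZVP//B3LYP-D3(BJ)/def2-SVP in the gas phase lies 6.9 kcal/mol over the calculated value.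

From where do we count? The two partners form a complex on the way in, and from that zero we find a barrier in electronic energy above the complex of the two partners at ωB97M-V/def2-TZVP//B3LYP-D3(BJ)/def2-SVP in the gas phase that comes to 12.9 kcal/mol. At the geometry's own level, counted from the complex of the two partners the barrier in electronic energy at B3LYP-D3(BJ)/def2-SVP in the gas phase is 5.6 kcal/mol higher than counted from the separated molecules. One caution: in a basis of this size each partner borrows the other's basis functions once the two are close, which lowers the complex and the transition state by a few kcal/mol against the separated molecules (basis-set superposition).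

Next we keep the geometries and change the level. Side by side, keeping the structures of the saddle point and of the minima on both sides as B3LYP-D3(BJ)/def2-SVP gave them, the barrier in electronic energy above the separated molecules in the gas phase is 6.2 kcal/mol at B3LYP-D3(BJ)/def2-SVP, 9.5 kcal/mol at B3LYP-D3(BJ)/def2-TZVP, 6.2 kcal/mol at M06-2X/6-31G(d), 10.2 kcal/mol at ωB97X-D/6-311+G(d,p) and 10.0 kcal/mol at ωB97M-V/def2-TZVP. Against the geometry's own level we can take the shifts one at a time. With the same functional, going from B3LYP-D3(BJ)/def2-SVP to B3LYP-D3(BJ)/def2-TZVP//B3LYP-D3(BJ)/def2-SVP, in electronic energy in the gas phase, raises the barrier, counted from the separated molecules, by 3.3 kcal/mol. For the next entry, going from B3LYP-D3(BJ)/def2-SVP to M06-2X/6-31G(d)//B3LYP-D3(BJ)/def2-SVP, in electronic energy in the gas phase, moves the barrier, counted from the separated molecules, by 0.0 kcal/mol, which counts as about the same. And for the remaining one, going from B3LYP-D3(BJ)/def2-SVP to ωB97X-D/6-311+G(d,p)//B3LYP-D3(BJ)/def2-SVP, in electronic energy in the gas phase, raises the barrier, counted from the separated molecules, by 3.9 kcal/mol.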